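How high is the barrier of the step `C[C@H:6]1[CH:5]=[C:3](c2ccccc2F)[CH2:1][S:9]1(=O)=O>>C/[CH:6]=[CH:5]/[C:3](c1ccccc1F)=[CH2:1].O=[S:9]=O`, and what does the choice of level do to that number?

Two bonds have to break, C6-S9 and C1-S9, and none has to be made between atoms that were apart. Both belong to the five-membered ring of `C[C@H:6]1[CH:5]=[C:3](c2ccccc2F)[CH2:1][S:9]1(=O)=O`, which runs from S9 through C1, C3, C5 and C6 and closes back on S9. Sulfur leaves with its two oxygens as `O=S=O`, and the chain of C1, C3, C5 and C6 stays behind as the open diene `[CH2:1]=[C:3](/[CH:5]=[CH:6]/C)c1ccccc1F`. The drawn double bonds have to shift as well: C5-C3 drops to a single bond, C6-C5 rises to a double bond, and C3-C1 rises to a double bond. No bond to the methyl group on C6 or to the fluorophenyl group on C3 changes in the drawing. The step drawn here, read from left to right, is a cheletropic loss of sulfur dioxide from a 3-sulfolene to a diene.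

The saddle point and the minima on both sides were optimised at B3LYP-D3(BJ)/def2-SVP, and each other level here is a single point on those geometries. Two questions are open. What does a new basis set alone do to the barrier? What does a new functional do to it, each taken with its own basis set? For the reckoning that comes now, what follows is electronic energy at B3LYP-D3(BJ)/def2-SVP in the gas phase wherever nothing else is named, with each barrier counted from the reactant at its lowest located minimum.

Start with the basis set alone: in electronic energy in the gas phase, the change from B3LYP-D3(BJ)/def2-SVP to B3LYP-D3(BJ)/def2-TZVP//B3LYP-D3(BJ)/def2-SVP raises the barrier, counted from the reactant at its lowest located minimum, by 3.7 kcal/mol. Next comes a second functional on that same basis set: in electronic energy in the gas phase, the change from B3LYP-D3(BJ)/def2-SVP to PBE0-D3(BJ)/def2-TZVP//B3LYP-D3(BJ)/def2-SVP raises the barrier, counted from the reactant at its lowest located minimum, by 10.7 kcal/mol. The third functional stands on the basis set of the geometry's own level: in electronic energy in the gas phase, the change from B3LYP-D3(BJ)/def2-SVP to ωB97X-D/def2-SVP//B3LYP-D3(BJ)/def2-SVP raises the barrier, counted from the reactant at its lowest located minimum, by 8.5 kcal/mol.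

Now the barriers themselves, in the same sequence of levels. With the saddle point and the minima on both sides kept as optimised at B3LYP-D3(BJ)/def2-SVP, the barrier in electronic energy above the reactant at its lowest located minimum in the gas phase comes to 19.8 kcal/mol at B3LYP-D3(BJ)/def2-SVP, 23.5 kcal/mol at B3LYP-D3(BJ)/def2-TZVP, 30.5 kcal/mol at PBE0-D3(BJ)/def2-TZVP and 28.2 kcal/mol at ωB97X-D/def2-SVP.

The remaining question concerns the two sides of the equation: how far does `C[C@H]1C=C(c2ccccc2F)CS1(=O)=O` lie from the pair of products? For the geometry's own level, the calculation arrives at a reaction energy of 10.3 kcal/mol in electronic energy between the separate, relaxed molecules of the two sides at B3LYP-D3(BJ)/def2-SVP in the gas phase. The new basis set gives a reaction energy of 14.0 kcal/mol in electronic energy between the separate, relaxed molecules of the two sides at B3LYP-D3(BJ)/def2-TZVP//B3LYP-D3(BJ)/def2-SVP in the gas phase. The second functional gives a reaction energy of 25.8 kcal/mol in electronic energy between the separate, relaxed molecules of the two sides at PBE0-D3(BJ)/def2-TZVP//B3LYP-D3(BJ)/def2-SVP in the gas phase, and the third gives a reaction energy of 14.0 kcal/mol in electronic energy between the separate, relaxed molecules of the two sides at ωB97X-D/def2-SVP//B3LYP-D3(BJ)/def2-SVP in the gas phase.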